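Bonds to make and break, on the labels of `C[N:6]=[N+:8]=[N-:5].CC[C:7](C(=O)OC)=[CH2:4]>>CC[C@@:7]1(C(=O)OC)[N:5]=[N:8][N:6](C)[CH2:4]1`: N6-C4 and N5-C7 have to form, and nothing breaks outright. The step drawn here, read from left to right, is a 1,3-dipolar cycloaddition of an azide to an alkene. The azide `C[N:6]=[N+:8]=[N-:5]` is methyl azide, a chain of N6, N8 and N5, with the methyl group on N6, the formal positive charge on N8 and the formal negative charge on the terminal N5. The alkene `[CH2:4]=[C:7](CC)C(=O)OC` is a methyl ester: C4 is its methylene end, and C7 bears an ethyl group and the methyl ester group. C4-C7 drops to a single bond, and N6-N8 drops to a single bond as well. The product `CC[C@:7]1(C(=O)OC)[CH2:4][N:6](C)[N:8]=[N:5]1` is a five-membered ring running C7, N5, N8, N6, C4, with a double bond between N5 and N8 and no formal charges. In this ring C4 is a methylene group between N6 and C7. C7 bears the ethyl and ester groups beside its ring bonds, and it is a stereocentre, drawn with one configuration. Barriers are told in electronic energy, at B3LYP-D3(BJ)/def2-SVP; the geometries are those optimised in the gas phase, and a solvent model enters by single-point energies on them; barriers are heights above the separated molecules. This step has a barrier of 10.2 kcal/mol in the gas phase and one of 10.8 kcal/mol in a conductor-like polarizable continuum model of toluene, and the shift is +0.6 kcal/mol. Across the 759 steps counted in this class, eight of ten shifts lie from +0.4 kcal/mol to +1.6 kcal/mol, around a median of +0.9 kcal/mol; this step is one of the counted; it lies within that span. Turning to a further step of this class, to get the barrier in the conductor-like model of toluene, add 0.9 kcal/mol to the one in the gas phase; the margin that goes with the estimate is 0.7 kcal/mol, the farthest that the span runs from its median; such a margin leaves the continuum model's own error aside; with 0.7 kcal/mol of margin on 0.9 kcal/mol, eight cases of ten share the sign of the shift, while its size runs from +0.4 kcal/mol to +1.6 kcal/mol. With this step's own numbers the rule reads 10.2 kcal/mol plus 0.9 kcal/mol, or 11.1 kcal/mol; in the conductor-like model of toluene the calculation finds 10.8 kcal/mol; the two lie 0.3 kcal/mol apart, inside the margin; had nothing been added, 0.6 kcal/mol would lie between the two.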